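`Cl[C:3]#[N+:8][N-:2]c1ccccc1.Br[C:1]#[CH:4]>>Cl[c:3]1[n:8][n:2](-c2ccccc2)[cH:4][c:1]1Br`

`Cl[C:3]#[N+:8][N-:2]c1ccccc1.C[C:1]#[CH:4]>>C[c:1]1[c:3](Cl)[n:8][n:2](-c2ccccc2)[cH:4]1`

The pair shown is made of two reactions of a single class: each time, from left to right as drawn, a 1,3-dipolar cycloaddition of a nitrile imine to an alkyne.

The bromo member and the methyl member share the nitrile imine on the left-hand side: its atoms are linked in the order C3, N8, N2, with chlorine on C3, the phenyl ring on N2, a formal positive charge on N8 and a formal negative charge on N2. Beside it stands a terminal alkyne, with a triple bond between C1 and C4 and hydrogen on C4: `[CH:4]#[C:1]Br` in the bromo member, `[CH:4]#[C:1]C` in the methyl member. The right-hand side of each reaction is a single molecule, `Cl[c:3]1[n:8][n:2](-c2ccccc2)[cH:4][c:1]1Br` for the bromo member and `C[c:1]1[cH:4][n:2](-c2ccccc2)[n:8][c:3]1Cl` for the methyl member, with a ring of five atoms: C3, N8, N2, C4 and C1. Two bonds are new in both reactions: C3-C1 and N2-C4. No link between labelled atoms is gone as drawn. C3-N8 and C1-C4, triple on the left-hand side, are ring bonds on the right-hand side, and the formal charges on N8 and N2 are gone. The one group that is changed is the substituent on C1: bromine in the bromo member, a methyl group in the methyl member. On each side it sits directly on an atom whose bonds change: on the alkyne carbon C1 on the left-hand side, on the ring carbon C1, bonded to C3 and C4, on the right-hand side.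

A reaction energy is, for both members, the difference between the separate, relaxed molecules of the two sides, left-hand side subtracted from right-hand side; structures are not part of the comparison: reactants and products are those of B3LYP-D3(BJ)/def2-SVP, and so are the harmonic frequencies; two reaction energies within 1.0 kcal/mol of each other are too close to call; otherwise the more negative one is named as the lower; neither the level nor the medium changes: each number is a reaction energy at B3LYP-D3(BJ)/def2-SVP in the gas phase; in the free energies the temperature is 298.15 K and each molecule is an ideal gas at 1 atm; two molecules end as one in both reactions: translation and rotation are given up for vibration, a loss of entropy that the free energy counts and the electronic energy does not. In electronic energy the reaction energy of the bromo member is -116.7 kcal/mol and that of the methyl member -112.3 kcal/mol; the difference comes to 4.4 kcal/mol, and the lower value belongs to the bromo member. In free energy the bromo member shows a reaction energy of -99.2 kcal/mol, the methyl member one of -94.4 kcal/mol; the difference comes to 4.8 kcal/mol, and the lower value belongs to the bromo member. The difference, the methyl member's reaction energy less the bromo member's, is itself a reaction energy: that of a formal exchange, the methyl member's reaction run forwards and the bromo member's run backwards. As the kind of energy changes, the bromo member's reaction energy shifts by +17.5 kcal/mol, the methyl member's by +17.9 kcal/mol; the difference between the two changes by 0.4 kcal/mol, from +4.4 kcal/mol to +4.8 kcal/mol. Within the class (190 counted pairs from 199 reactions), this change of the kind of energy shifts a reaction energy by 19.4 kcal/mol and the difference within a pair by 0.5 kcal/mol, median sizes; in eight pairs out of ten the difference changes by at most 1.0 kcal/mol; for the 136 pairs that can be ranked in electronic energy, the ranking in free energy is the same in 130, reversed in 1 and too close to call in 5; this pair is one of the pairs counted for the class. Given a further pair from this class, take the difference in free energy to be its value in electronic energy: within 1.0 kcal/mol of that value eight times out of ten; in 130 of the 136 ranked pairs the lower member stays the same; a difference changes by 0.5 kcal/mol in the median, a reaction energy on its own shifts by 19.4 kcal/mol: at least twice as much; the 1.0 kcal/mol reflects how the differences scatter, not how accurate the harmonic treatment is. This pair's own difference changes by 0.4 kcal/mol between the two settings, within the rule's 1.0 kcal/mol; the ranking is the same both times: the bromo member lies lower in electronic energy and in free energy.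

How often such an estimate holds was counted on some computed cases of the class; for further cases it may hold less often.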